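Start with what you can read off the drawings, `[O:3]=[C:1]1[CH:6]=[C:4](c2ccccc2C2OCCO2)[O:8][C:10]1=[O:2]` and `N#Cc1cccc(-c2ccccc2[C:4]2=[CH:6][C:1](=[O:3])[C:10](=[O:2])[O:8]2)c1`. Each has a five-membered ring of C4, C6, C1, C10 and O8, with oxygens O3 and O2 on C1 and C10, and a phenyl ring on C4. In the step, O8-C10 and C10-C1 break, and C10 leaves with O2 as carbon monoxide. O8-C4 rises to a double bond, C6-C4 drops to a single bond, C1-C6 rises to a double bond and C10-O2 rises to a triple bond.

What has been changed? One group, at the ortho position of that phenyl ring: a 1,3-dioxolan-2-yl in one member, a 3-cyanophenyl in the other. That group bonds to no reacting atom and to no neighbour of one. Between it and C4 stand two ring carbons.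

What would you expect from the structures alone? The forecaster reasoned that the phenyl ring would want to lie flat with the five-membered ring for conjugation. The forecaster argued that the broad, flat aryl group would push it out of that plane, and more so than the compact acetal would. The forecaster thought that the reactant of the 3-cyanophenyl member would start out destabilised, and that ring opening would relieve this at the transition state. The cyano group itself should reach the reacting centre only feebly. The forecaster concluded that the 3-cyanophenyl member would have the slightly lower barrier.

What follows is electronic energy at ωB97M-V/def2-TZVP on geometries from B3LYP-D3(BJ)/def2-SVP in the gas phase wherever nothing else is named, with each barrier counted from the reactant at its lowest located minimum. Take the direction of the effect: the blind forecast that the 3-cyanophenyl member would have the lower barrier holds: the barrier in electronic energy above the reactant at its lowest located minimum at ωB97M-V/def2-TZVP//B3LYP-D3(BJ)/def2-SVP in the gas phase for the 1,3-dioxolan-2-yl member, 29.1 kcal/mol, is higher than that for the 3-cyanophenyl member, 27.9 kcal/mol. The blind forecast of 1.5 kcal/mol for the gap by which the 3-cyanophenyl member would lie below the other, both barriers taken in electronic energy above the reactant at its lowest located minimum at ωB97M-V/def2-TZVP//B3LYP-D3(BJ)/def2-SVP in the gas phase, came out 0.3 kcal/mol too large, which counts as a hit. The barrier in electronic energy above the reactant at its lowest located minimum at ωB97M-V/def2-TZVP//B3LYP-D3(BJ)/def2-SVP in the gas phase of the 3-cyanophenyl member lies 1.2 kcal/mol below that of the 1,3-dioxolan-2-yl member.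

Now go to the transition states. Which bonds do you ask about? The two that break, O8-C10 and C10-C1. The bond orders are of Wiberg's kind, in the IAO basis, at B3LYP-D3(BJ)/def2-SVP. O8-C10 is further along than C10-C1 at the transition state of the 1,3-dioxolan-2-yl member, and at the transition state of the 3-cyanophenyl member, O8-C10 is further along than C10-C1. Where on the path do these saddle points stand? The transition state is late in both members. Put the two structures side by side, and the two members are about the same in the O8-C10 distance, the C10-C1 distance, the mean share of their change in bond order that the two breaking bonds have made and the synchronicity, all at the transition state.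

And where does the step end, once carbon monoxide has gone and `O=C=CC(=O)c1ccccc1C1OCCO1` or `N#Cc1cccc(-c2ccccc2C(=O)C=C=O)c1` remains? The reaction energy in electronic energy between the separate, relaxed molecules of the two sides at ωB97M-V/def2-TZVP//B3LYP-D3(BJ)/def2-SVP in the gas phase for the 3-cyanophenyl member, 13.2 kcal/mol, is lower than that for the 1,3-dioxolan-2-yl member, 14.4 kcal/mol.

Does the order of the barriers hang on the level? The barrier in electronic energy above the reactant at its lowest located minimum at B3LYP-D3(BJ)/def2-SVP in the gas phase for the 1,3-dioxolan-2-yl member, 29.9 kcal/mol, is higher than that for the 3-cyanophenyl member, 28.6 kcal/mol.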